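Question: what does "the barrier" of the step `c1ccc([C:8]#[N+:4][S-:6])cc1.C/[CH:7]=[CH:2]\c1ccco1>>C[C@@H:7]1[C:8](c2ccccc2)=[N:4][S:6][C@@H:2]1c1ccco1` mean, given that one saddle point can be quoted as several different numbers?

Answer: in the left-hand molecule a phenyl ring sits on C8, which is triply bonded to N4, and N4, formally positive, carries S6, formally negative. In the alkene a methyl group sits on C7, and a furan ring, joined through the carbon next to its oxygen, sits on C2. Two bonds form, C8-C7 and S6-C2, while C8-N4 drops to a double bond and C7-C2 drops to a single bond. The drawn product holds a five-membered ring. As drawn, from left to right, this step is a 1,3-dipolar cycloaddition of a nitrile sulfide to an alkene.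

How high is the saddle point between these two ends, in which kind of energy, and above which zero? What follows is electronic energy at ωB97M-V/def2-TZVP on geometries from B3LYP-D3(BJ)/def2-SVP in the gas phase, with each barrier counted from the separated molecules, wherever nothing else is named.

Bare electronic energy comes first: the calculation assigns the step a barrier of 12.0 kcal/mol at ωB97M-V/def2-TZVP//B3LYP-D3(BJ)/def2-SVP in the gas phase, in electronic energy, above the separated molecules. Next in line is zero-point energy, and the step then has a barrier of 12.6 kcal/mol at ωB97M-V/def2-TZVP//B3LYP-D3(BJ)/def2-SVP in the gas phase, in electronic energy with zero-point energy, above the separated molecules. Enthalpy is the following kind, which brings a barrier of 12.3 kcal/mol at ωB97M-V/def2-TZVP//B3LYP-D3(BJ)/def2-SVP in the gas phase, in enthalpy, above the separated molecules. Free energy comes next, with every vibration harmonic, and here the step faces a barrier of 25.2 kcal/mol at ωB97M-V/def2-TZVP//B3LYP-D3(BJ)/def2-SVP in the gas phase, in free energy (harmonic, 1 atm), above the separated molecules.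

What happens to that number when the soft vibrations are treated differently? The treatment of low modes after Grimme gives each vibration an entropy between that of a harmonic oscillator and that of a free rotor, the closer to the rotor the softer the vibration, while zero-point energy and enthalpy stay harmonic. That treatment leaves the step with a barrier of 26.3 kcal/mol at ωB97M-V/def2-TZVP//B3LYP-D3(BJ)/def2-SVP in the gas phase, in free energy (low modes after Grimme, 1 atm), above the separated molecules.

The last choice among the kinds of energy is the standard state. For the other standard state, the harmonic treatment gives a barrier of 23.3 kcal/mol at ωB97M-V/def2-TZVP//B3LYP-D3(BJ)/def2-SVP in the gas phase, in free energy (harmonic, 1 M), above the separated molecules. The treatment after Grimme at that state gives a barrier of 24.4 kcal/mol at ωB97M-V/def2-TZVP//B3LYP-D3(BJ)/def2-SVP in the gas phase, in free energy (low modes after Grimme, 1 M), above the separated molecules.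

From where is the barrier counted? Every number so far starts from the separated molecules. How far apart do the two zeros lie? Counted from the complex of the two partners the barrier in electronic energy at B3LYP-D3(BJ)/def2-SVP in the gas phase is 11.2 kcal/mol higher than counted from the separated molecules. The depth of the complex is no sharp number here: in a double-zeta basis close partners borrow each other's basis functions, and that lowers both the complex and the transition state by a few kcal/mol against the separated molecules.

The kinds of energy now run through again. In the calculation the step has a barrier of 21.6 kcal/mol at ωB97M-V/def2-TZVP//B3LYP-D3(BJ)/def2-SVP in the gas phase, in electronic energy, above the complex of the two partners. Its harmonic free-energy counterpart is a barrier of 22.8 kcal/mol at ωB97M-V/def2-TZVP//B3LYP-D3(BJ)/def2-SVP in the gas phase, in free energy (harmonic, 1 atm), above the complex of the two partners. With the treatment after Grimme the step has a barrier of 22.3 kcal/mol at ωB97M-V/def2-TZVP//B3LYP-D3(BJ)/def2-SVP in the gas phase, in free energy (low modes after Grimme, 1 atm), above the complex of the two partners.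

Where does the step lead? The step has a reaction energy of -26.7 kcal/mol at B3LYP-D3(BJ)/def2-SVP in the gas phase, in electronic energy, between the minima at the two ends of the path. The path has a reaction energy of -38.2 kcal/mol at ωB97M-V/def2-TZVP//B3LYP-D3(BJ)/def2-SVP in the gas phase, in electronic energy, between the minima at the two ends of the path.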